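On seeing `c1cc(ccc1-c1n(c2c(cccc2)n1)C[C:1]#[CH:9])C(N/N=C/c1sccc1)=O.c1(ccc(C[N:3]=[N+:6]=[N-:8])cc1)F>>c1(ccc(cc1)F)C[n:3]1[cH:9][c:1](Cn2c(-c3ccc(C(N/N=C/c4cccs4)=O)cc3)nc3c2cccc3)[n:8][n:6]1`, the forecaster thought that neither partner was strongly activated. As drawn, the step is a cycloaddition of an azide to a terminal alkyne that gives the 1,4-triazole. In the drawing, C1 carries the methylene link to the benzimidazole and C9 carries the terminal hydrogen. N3 carries the fluorobenzyl group, N6 is the middle nitrogen of the azide and N8 is its outer end. C9-N3 and C1-N8 are the new bonds of the triazole ring.

The forecaster judged the heteroaryl-methyl group on the alkyne of the substrate to be only mildly electron-withdrawing. It reasoned that a methylene group insulated the para-fluorobenzyl ring of the azide, which would then act much like a simple alkyl group. The barrier should therefore be like that of a plain alkyl azide with a propargyl-type alkyne. The forecaster argued that this barrier had to pay for bending both the azide and the alkyne while little bond formation had occurred. In the gas phase the large substrate should bind the azide through dispersion, and part of that binding should be lost at the compact transition state. The forecaster expected this loss to raise the barrier slightly.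

The forecaster expected a strongly exothermic step to have an early transition state with both forming bonds long. It thought N8 was the more accessible end of the azide, so C1-N8 should be the shorter of the two despite the substituent on C1. C9-N3 should be the longer one, since N3 would have to bend its benzyl group aside.

Now to the calculation. OrbMol v2 (a neural network potential) produced both energies and geometries. The potential approximates ωB97M-V/def2-TZVPD. A small network taught on similar steps at the potential's target DFT level corrected geometries and energies alike. Throughout, barriers count from the two partners' complex, as gas-phase electronic energy. For this step the computation yields a barrier of 25.1 kcal/mol. The blind guess of 22.0 kcal/mol for the barrier lay 3.1 kcal/mol too low. The full reaction comes with a -68.3 kcal/mol reaction energy from one end of the path to the other. In the product the new bonds stand as C9-N3 measuring 1.35 Å at the product end of the path and C1-N8 measuring 1.36 Å at the path's end. The start is one located arrangement of the partners, in one conformer, which need not be the lowest.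

The charges and the Wiberg bond orders come from GFN2-xTB. The new bonds show C9-N3 with a bond order of 0.25 at the saddle point and C1-N8 with a bond order of 0.26. The bonds of the alkyne and the azide appear as C9-C1 with a bond order of 2.58 and N6-N8 with a bond order of 2.05.

Bond lengths come next. The computed structure has C9-N3 measuring 2.12 Å in the transition structure. The forecast of 2.22 Å for C9-N3 ended up 0.10 Å too long. The other new bond shows C1-N8 at 2.14 Å at the transition state. The forecast of 2.12 Å for C1-N8 came out 0.02 Å too short.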